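The reactant end of the path holds two separate molecules. The reaction as drawn is `C1CO[B:1]([CH2:6][C:4]#[CH:8])O1.N#Cc1cccc([CH:9]=[O:7])c1>>N#Cc1cccc([C@@H:9]([CH:8]=[C:4]=[CH2:6])[O:7][B:1]2OCCO2)c1`. As drawn, from left to right, this step is a propargylboration of an aldehyde, in which the far end of the triple bond takes the carbonyl carbon over a ring of six.

In the boron compound, B1 stands in a five-membered ring with two oxygen atoms and carries the methylene carbon C6; C6 is joined to C4, and C4 is triple-bonded to the terminal carbon C8. In the aldehyde, C9 carries one hydrogen and is double-bonded to O7, and it stands on a benzene ring that also holds a cyano group, with one ring carbon between the two substituents. Comparing the two sides, two bonds form, C8-C9 and B1-O7, and one breaks, C6-B1. O7-C9 drops to a single bond, and C4-C6 rises to a double bond. On the product side C8, C4 and C6 are joined by two double bonds, and C9 bears the benzene ring, O7, C8 and one hydrogen. The five-membered ring at B1 and the cyano group are drawn alike on both sides. What the drawings leave open is the course between the two sides: the height of the path, the place of its transition state and the sequence of the bond changes.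

For what follows, energies are given in electronic energy at B3LYP-D3(BJ)/def2-SVP in the gas phase and a barrier is counted from the complex of the two partners, unless something else is named, and by bond order is meant the Wiberg bond order in the IAO basis. Where does the transition state lie? The transition state is reached at 56% of the stretch of the path in which the bonds change. The atoms to look at there are C8, C9, O7, B1 and C6. 56% into the stretch of the path in which the bonds change, the electronic energy at B3LYP-D3(BJ)/def2-SVP in the gas phase stands at 15.6 kcal/mol above the complex of the two partners; C8-C9 is 2.20 Å long (bond order 0.30), B1-O7 is 1.54 Å long (0.73), C6-B1 is 1.76 Å long (0.65).

How high is the climb to it? The calculation arrives at a barrier of 15.6 kcal/mol above the complex of the two partners, in electronic energy at B3LYP-D3(BJ)/def2-SVP in the gas phase. Beside it stands a barrier of 19.5 kcal/mol above the complex of the two partners, in electronic energy at ωB97M-V/def2-TZVP//B3LYP-D3(BJ)/def2-SVP in the gas phase.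

Of the two new bonds, which has come further at the transition state? At the transition state, C8-C9 is less advanced than B1-O7. Turning to C6-B1, B1-O7 is further along than C6-B1 at the transition state. How far has the step as a whole come at that point? At the transition state the three forming and breaking bonds stand, on average, at 42% of their change in bond order; under 40% counts as early and over 60% as late, so it is central; the per cent of the stretch measures something else, the place on the way.

Do the bonds change together or one after the other? Along the path B1-O7 changes before C6-B1. For those two bonds, B1-O7 reaches half of its change at 41% of the stretch of the path in which the bonds change, and C6-B1 reaches half of its change at 68% of that stretch. Along the path the bonds change in one stage.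

Then C8-C9, B1-O7 and C6-B1 are the bonds to look at again. 100% into the stretch of the path in which the bonds change, the electronic energy at B3LYP-D3(BJ)/def2-SVP in the gas phase stands at 15.0 kcal/mol below the complex of the two partners; C8-C9 is 1.54 Å long (bond order 0.93), B1-O7 is 1.36 Å long (1.11), C6-B1 is 2.45 Å long (0.09). At 100% of that stretch the path is not yet at its end: the energy there lies 16.6 kcal/mol above the minimum at the product end of the path. The calculation finds a reaction energy of -31.6 kcal/mol between the minima at the two ends of the path, in electronic energy at B3LYP-D3(BJ)/def2-SVP in the gas phase.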